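The bonds that have to be made and broken carry their atom labels in the reaction as drawn: `[BH3-:7][NH3+:1].N#Cc1ccc([C:9](C(F)(F)F)=[O:4])cc1>>[BH2:7][NH2:1].N#Cc1ccc([C@H:9](C(F)(F)F)[OH:4])cc1`.

As drawn, from left to right, this step is a transfer of two hydrogens from an amine borane to a carbonyl group.

Which bonds form, and which break? H1-O4 and H7-C9 form. H1-N1 and B7-H7 break. That makes two new bonds and two lost ones, and each of the four has a hydrogen at one end, H1 or H7. C9-O4 drops to a single bond: the carbonyl double bond on the left of the arrow becomes the carbon-oxygen single bond of an alcohol on the right. The bond between B7 and N1 is drawn single on both sides of the arrow.

Where does each hydrogen go? H1 starts on N1 and ends on O4. H7 starts on B7 and ends on C9. Each hydrogen therefore crosses between the two molecules: one from nitrogen to oxygen, the other from boron to carbon.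

What stands at the reacting atoms of the amine borane? In `[BH3-:7][NH3+:1]`, B7 carries a formal negative charge and N1 a formal positive charge. Each of these atoms bears three hydrogens, H7 among those on B7 and H1 among those on N1. Nothing but hydrogen stands on B7 and N1 apart from the bond that joins them. The product `[BH2:7][NH2:1]` has no formal charges, and B7 and N1 each keep two hydrogens.

What stands at the carbonyl group? The ketone `N#Cc1ccc([C:9](=[O:4])C(F)(F)F)cc1` has C9 bonded to O4, to the carbon of a trifluoromethyl group and to a carbon of a benzene ring. That ring bears a cyano group para to C9. O4 is bonded to C9 alone, and neither C9 nor O4 bears a hydrogen on the left of the arrow.

What comes out on that side? The alcohol `N#Cc1ccc([C@@H:9]([OH:4])C(F)(F)F)cc1` has the former H7 on C9 and the former H1 on O4, which is now a hydroxyl oxygen. C9 keeps its trifluoromethyl group and its cyano-substituted benzene ring, so it bears four different groups, and it is drawn with one defined configuration.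

How far a bond has come means the share that it has made of its change in Wiberg bond order between the path's two ends; energies are electronic, at B3LYP-D3(BJ)/def2-SVP, in the gas phase, counted from the complex of the two partners. 6.2 kcal/mol up to the saddle point, -22.2 kcal/mol from end to end of the path. The saddle point has H1-O4 at 1.46 Å (bond order 0.22), H7-C9 at 1.43 Å (bond order 0.38), H1-N1 at 1.11 Å (bond order 0.67) and B7-H7 at 1.35 Å (bond order 0.53).

The 97 steps of its class, computed alike, have a median of 38% for how far the four forming and breaking bonds have come at the saddle point, and eight of ten lie between 35% and 41%; here it is 33% on the mean: this step lies under the lower end of that span. Halved at the median of their reaction energies, -15.3 kcal/mol, these steps show a median of 38% at the saddle points of the more downhill half and of 39% in the other half: within a point of each other: in this class the two halves do not part; this step is of the more downhill half. Three classes computed alike, in the order of their median reaction energies, each with that median and with the median of how far the bonds have come at its saddle points: 45 steps of the kind an addition of a singlet carbene to an alkyne (a cyclopropene forms): -66.8 kcal/mol, 26%; this step's own class, 97 steps: -15.3 kcal/mol, 38%; 382 steps of the kind an azide-tetrazole ring closure: +0.9 kcal/mol, 36%. On a next step of this step's class allow for 3 points to either side of the class's median: eight of ten or more of its steps lie within that. At the more reliable ωB97M-V/def2-TZVP the median reaction energy for the azide-tetrazole ring closure would be about -5 kcal/mol in place of +0.9 kcal/mol, so over half of the steps counted for it are downhill, not uphill.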